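Student: What changes in this ring closure if I swap the difluoromethyl group for a 2-furyl group?

Tutor: How high is the barrier with each group, and what differs between the two transition states? Let us take it slowly and begin with the structures. The 2-furyl member runs `CS(=O)(=O)[N:1]=[N+:5]=[N-:7].C[C:6]#[C:9]c1ccco1>>CS(=O)(=O)[n:1]1[n:5][n:7][c:9](-c2ccco2)[c:6]1C`. The difluoromethyl member uses the same azide, and its alkyne is `C[C:6]#[C:9]C(F)F`. Read the drawing atom by atom. N1, N5 and N7 form a chain of three nitrogens, and N1 carries the sulfonyl group. C6 and C9 are the two carbons of the triple bond, and C6 carries a methyl group in both members. Two bonds form, N1-C6 and N7-C9, and the new ring has five atoms. The C6-C9 bond ends up inside that ring.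

Now place the swap. The varied group sits directly on C9, a carbon that takes on a new bond. C6 lies one atom further off. That leaves three questions. Does the swap touch the barrier? What happens at C9 itself? Does anything reach C6?

Unless the sentence names something else, read every energy as electronic energy at ωB97M-V/def2-TZVP on geometries from B3LYP-D3(BJ)/def2-SVP in the gas phase and every barrier as measured from the complex of the two partners. On the barrier, going from the difluoromethyl member to the 2-furyl member raises the barrier in electronic energy above the complex of the two partners at ωB97M-V/def2-TZVP//B3LYP-D3(BJ)/def2-SVP in the gas phase by 1.3 kcal/mol, from 23.5 kcal/mol to 24.8 kcal/mol.

Now look at each transition state. The charges are IAO charges and the bond orders are of Wiberg's kind, in the IAO basis, at B3LYP-D3(BJ)/def2-SVP. Begin at C9, the carbon that carries the group and meets N7: the charge on C9 at the transition state of the 2-furyl member, -0.08 e, is more positive than that at the transition state of the difluoromethyl member, -0.12 e. Then cross to C6, the carbon that meets N1: the charge on C6 at the transition state of the 2-furyl member, 0.04 e, is more negative than that at the transition state of the difluoromethyl member, 0.07 e.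

How far have the new bonds come, and how evenly? The two members are about the same in the mean share of their change in bond order that the two forming bonds have made, the charge on N1, the charge on N7 and the synchronicity, all at the transition state. As for the place of the saddle point along the path, the transition state is early in both members.

Where does the step end? The reaction energy in electronic energy between the minima at the two ends of the path at ωB97M-V/def2-TZVP//B3LYP-D3(BJ)/def2-SVP in the gas phase for the 2-furyl member, -60.1 kcal/mol, is higher than that for the difluoromethyl member, -63.1 kcal/mol.

One more pair of barriers remains for you to set beside the first pair. The difluoromethyl member has a barrier of 19.9 kcal/mol in electronic energy above the complex of the two partners at B3LYP-D3(BJ)/def2-SVP in the gas phase for the difluoromethyl member. The 2-furyl member has a barrier of 21.9 kcal/mol in electronic energy above the complex of the two partners at B3LYP-D3(BJ)/def2-SVP in the gas phase for the 2-furyl member.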